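Bonds to make and break, straight from the drawing: `CC[C:8]([C:3](C)=[CH2:5])=[N+:7]=[N-:9]>>CC[C:8]1=[C:3](C)[CH2:5][N:9]=[N:7]1`. The step drawn here, read from left to right, is a 1,5-electrocyclisation of a vinyldiazo compound to a 3H-pyrazole. The one new bond is C5-N9, between the terminal nitrogen of the diazo group and the methylene end of the alkene. As drawn, no bond is lost; the other changes are in bond order. C3-C5 drops to a single bond, C3-C8 rises to a double bond, and C8-N7 drops to a single bond. On the left, the open-chain reactant has C8 as its diazo carbon, bonded to an ethyl group, to C3 and to N7. N7 carries the formal plus charge and N9 the formal minus. C3 carries a methyl group, and C5 carries two hydrogens. On the right, the product is a five-membered ring of C8, C3, C5, N9 and N7, with no formal charges, and C5 is its one saturated carbon. By reaction energy is meant the difference between the reactant and the product, each at its lowest located minimum; the energies are electronic, in the gas phase; the two levels differ in how the energy is computed, not in the structures: the geometries are those of B3LYP-D3(BJ)/def2-SVP. For this step the calculation gives a reaction energy of -9.6 kcal/mol at B3LYP-D3(BJ)/def2-SVP and of -16.4 kcal/mol at ωB97M-V/def2-TZVP; the shift is -6.8 kcal/mol. Among the 99 steps counted for this class, shifts run from -8.0 kcal/mol to -5.7 kcal/mol in eight cases of ten, with a median of -6.7 kcal/mol; this step, one of those counted, lies inside that span. On a further step of the class, take 6.7 kcal/mol off the value at B3LYP-D3(BJ)/def2-SVP, and the result estimates that step's reaction energy at ωB97M-V/def2-TZVP, allowing 1.3 kcal/mol, as far as that span reaches from the median; what the margin covers is the shift's spread among the counted steps, not the error of either level. For this step the rule yields -9.6 kcal/mol less 6.7 kcal/mol, that is -16.3 kcal/mol, against -16.4 kcal/mol at ωB97M-V/def2-TZVP, a gap of 0.1 kcal/mol, inside the margin; taken over unchanged, the value at B3LYP-D3(BJ)/def2-SVP would lie 6.8 kcal/mol from the one at ωB97M-V/def2-TZVP.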